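The bonds to account for in `[CH2:2]=[S+:7][O-:3].FC(F)(F)c1ccc([C:5]#[CH:6])cc1>>FC(F)(F)c1ccc([C:5]2=[CH:6][CH2:2][S:7][O:3]2)cc1` are C2-C6 and O3-C5, which have to be made, and C2-S7, C6-C5 and S7-O3, which stay in place and change in order, S7-O3 only in its computed order. As drawn, from left to right, this step is a 1,3-dipolar cycloaddition of a sulfine (a thiocarbonyl oxide) to an alkyne.

What are the two partners? The sulfine `[CH2:2]=[S+:7][O-:3]` is a chain of three atoms: C2, a methylene end, is double-bonded to S7, and S7 is single-bonded to O3. S7 carries the formal positive charge and O3 the formal negative one. The alkyne `[CH:6]#[C:5]c1ccc(C(F)(F)F)cc1` has its triple bond between C5 and C6.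

Which atom goes to which? The two ends of the sulfine chain, C2 and O3, are the atoms that take up new partners: C2 bonds to C6, and O3 bonds to C5. C2-C6 is a new bond between two carbons, O3-C5 a new bond between oxygen and carbon. S7, the middle atom of the chain, takes no new neighbour.

What stands at the reacting atoms? C2 carries two hydrogens beside its bond to S7. S7 and O3 bear no substituent. C6 is the terminal carbon of the alkyne and carries one hydrogen. C5 carries the benzene ring, and that ring bears a trifluoromethyl group para to the alkyne.

What does the product look like? In `FC(F)(F)c1ccc([C:5]2=[CH:6][CH2:2][S:7][O:3]2)cc1`, C2-S7 drops to a single bond and C6-C5 becomes a double bond. C5 now bears O3 as well as the aryl group. The ring closes through O3, C5, C6, C2 and S7, and the formal charges of the sulfine are gone. S7-O3 is drawn as a single bond on both sides of the arrow.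

And at the saddle point? There the reacting atoms C2, C6, C5, O3 and S7 form a ring of five atoms. A path was followed from that saddle point down to both ends. What share of their change have C2-C6 and O3-C5 made at the saddle point, and where does that put this step in its class?

How far a bond has come means the share that it has made of its change in Wiberg bond order between the path's two ends; energies are electronic, at B3LYP-D3(BJ)/def2-SVP, in the gas phase, counted from the complex of the two partners. The step has a barrier of 16.3 kcal/mol and a reaction energy of -59.9 kcal/mol. The saddle point in numbers: C2-C6 2.07 Å (bond order 0.41) and O3-C5 2.63 Å (bond order 0.15).

There the two forming bonds have come 27% of their way on the mean; in its class, 405 steps computed alike, the median is 30% and eight of ten lie between 28% and 31%: this step lies at the lower edge of that span, within a point of its end. Halved at the median of their reaction energies, -57.5 kcal/mol, these steps show a median of 29% at the saddle points of the more downhill half and of 30% in the other half: within a point of each other: in this class the two halves do not part; this step is of the more downhill half. Three classes, computed alike and ordered by their median reaction energies, each with that median and, behind it, the median of how far the bonds have come at its saddle points: this step's class, 405 steps: -57.5 kcal/mol, 30%; a hetero-Diels-Alder reaction of a diene with a heterodienophile, 614 steps: -15.4 kcal/mol, 43%; a [1,5]-sigmatropic hydrogen shift, 508 steps: -3.4 kcal/mol, 49%. On a next step of this step's class allow for 2 points to either side of the class's median: eight of ten or more of its steps lie within that. The def2-SVP basis is too small for the bonds of oxidised sulfur. On the same geometries the more reliable ωB97M-V/def2-TZVP gives this step a barrier of 24.0 kcal/mol and a reaction energy of -49.7 kcal/mol. At ωB97M-V/def2-TZVP the median reaction energy for this step's class would be about -50 kcal/mol in place of -57.5 kcal/mol.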